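Start with what is drawn. The reactant `Brc1ccc([C:8]([O:7][CH2:9][CH:5]=[CH2:6])=[CH2:4])cc1` is an allyl vinyl ether. C8, the carbon of the vinyl part that is bonded to O7, carries the para-bromophenyl ring, and its partner C4 is a plain methylene end. On the other side of O7 sits an allyl group without any substituent: the methylene C9, then C5, then the terminal methylene C6. The product `Brc1ccc([C:8](=[O:7])[CH2:4][CH2:6][CH:5]=[CH2:9])cc1` is an aryl ketone with a butenyl chain.

Comparing the two drawings gives the bookkeeping. C4-C6 forms. O7-C9 breaks. C8-O7 rises to a double bond, the ketone carbonyl, and C9-C5 rises to a double bond, the new terminal alkene. C4-C8 drops to a single bond, and C5-C6 drops to a single bond. The reacting atoms C4, C8, O7, C9, C5 and C6 form a ring of six atoms at the transition state. Both paths change exactly these bonds and end in the same ketone. They go by the shape of that ring: one is the chair path, the other the boat path.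

What would one say from the drawings alone? The forecaster reasoned that a chair ring would keep the two partial bonds staggered and the two three-atom halves relaxed. It reasoned that a boat ring would eclipse the ends and the inner atoms of the two halves, at a torsional price. The forecaster thought that the aryl group on the inner atom C8 would disturb neither shape and would give the boat no special help. With no group on a terminal carbon and no tether, nothing was expected to upset the preference of the bare skeleton. The forecaster expected that the chair path would have the lower barrier, with a gap that the aryl group might widen slightly.

A word on conventions: energies are given in electronic energy at ωB97M-V/def2-TZVP//B3LYP-D3(BJ)/def2-SVP in the gas phase, unless something else is named, and a barrier is counted from the reactant at its lowest located minimum. On the order of the two paths, the blind forecast that the chair path would have the lower barrier holds: the barrier in electronic energy above the reactant at its lowest located minimum at ωB97M-V/def2-TZVP//B3LYP-D3(BJ)/def2-SVP in the gas phase on the boat path, 33.8 kcal/mol, is higher than that on the chair path, 29.3 kcal/mol. As for the size of the separation, the blind forecast of 5.0 kcal/mol for the gap by which the chair path would lie below the other, both barriers taken in electronic energy above the reactant at its lowest located minimum at ωB97M-V/def2-TZVP//B3LYP-D3(BJ)/def2-SVP in the gas phase, came out 0.5 kcal/mol too large, which counts as a hit.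

Put as one difference, the barrier in electronic energy above the reactant at its lowest located minimum at ωB97M-V/def2-TZVP//B3LYP-D3(BJ)/def2-SVP in the gas phase of the chair path lies 4.5 kcal/mol below that of the boat path. In the calculation, the chair path is favoured over the boat path, of the paths computed. Both paths share their two end points, and the reaction energy in electronic energy between the separate, relaxed molecules of the two sides at ωB97M-V/def2-TZVP//B3LYP-D3(BJ)/def2-SVP in the gas phase on the boat path, -20.9 kcal/mol, and that on the chair path, -20.9 kcal/mol, are about the same.

Now to the two saddle points themselves. The optimised chair structure has C4-C6 at 2.31 Å and O7-C9 at 1.87 Å at the chair transition state. The boat structure has C4-C6 at 2.39 Å and O7-C9 at 1.93 Å at the boat transition state. For how far the bonds have come, the bond orders are of Wiberg's kind, in the IAO basis, at B3LYP-D3(BJ)/def2-SVP. By that measure the mean share of their change in bond order that the two forming and breaking bonds have made at the boat transition state, 42%, and that at the chair transition state, 41%, are about the same, and the transition state is central in both paths. How evenly the changes are spread over the ring is another matter: the synchronicity at the chair transition state, 0.81, is larger than that at the boat transition state, 0.70. Within the boat ring, at the boat transition state, O7-C9 is further along than C4-C6.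

Which C4-C6 distance goes with which barrier? In this pair the lower barrier in electronic energy above the reactant at its lowest located minimum at ωB97M-V/def2-TZVP//B3LYP-D3(BJ)/def2-SVP in the gas phase goes with the shorter C4-C6 distance at the transition state.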